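On seeing `CC(=O)CNC#N` drawn beside `CC1(OC#N)CN1`, the forecaster thought of a cyano group that would migrate from nitrogen to oxygen. The labelled reaction is `C[C:3](C[NH:1][C:5]#N)=[O:8]>>C[C:3]1([O:8][C:5]#N)C[NH:1]1`. As drawn, N1-C3 forms and closes a three-membered ring, C5-O8 forms, N1-C5 breaks, and C3-O8 drops to a single bond. The reacting atoms N1, C3, O8 and C5 make up a ring of four atoms.

How high should the climb be? The forecaster reasoned that each feature of the change would be costly on its own. It reasoned that the carbon of the cyano group would have to bend to be attached to two atoms at once. The forecaster judged the cyano group a poor migrating group for that reason. The forecaster argued that the nitrile on N1 would make that nitrogen a weaker nucleophile, so that the ring closure should be harder. The methyl group on C3 was expected to help the developing tetrahedral centre only mildly. The forecaster concluded that a change of several bonds at once should face a large barrier.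

Where on the path should the saddle point lie? The forecaster assumed that giving up a ketone and a cyanamide for an aziridine and a cyanate ester would cost energy. It reasoned that the transition state should therefore look like the product. Both new bonds were expected to be well on their way, with C5-O8 fairly short and N1-C3 close to its final length.

What does the geometry of the saddle point look like? The optimised structure has N1-C3 measuring 1.54 Å at the transition state, and the same bond ends as N1-C3 measuring 1.42 Å at the product end of the path. On that ring-closing distance, the blind forecast of 1.65 Å for N1-C3 at the transition state is 0.11 Å longer than the calculated value and counts as a hit.

The next distance is that from oxygen to the cyano carbon. Here the calculation finds C5-O8 measuring 1.60 Å, against C5-O8 measuring 1.29 Å at the product end of the path. The blind forecast of 1.80 Å for C5-O8 at the transition state is 0.20 Å longer than the calculated value.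

The bond that gives way completes the geometry. It starts as N1-C5 measuring 1.33 Å at the reactant end of the path and appears at the saddle point as N1-C5 measuring 1.54 Å at the transition state.

How far has each bond come? A convention is needed for this question: charges are IAO charges and bond orders are Wiberg bond orders in the IAO basis, at B3LYP-D3(BJ)/def2-SVP. By this count, N1-C3 has covered 75% of the way to its product bond order at the transition state, while C5-O8 has covered 53% of the way to its product bond order. For the breaking bond, N1-C5 has covered 37% of the way to its product bond order. The carbonyl bond shows a bond order of 1.07 for C3-O8. Over the whole set, on average the three forming and breaking bonds stand at 55% of their change in bond order, and the computed structure carries a synchronicity of 0.82 at the transition state. As for the course of the change, the path runs in one stage. Regarding the place of the saddle point on the path: the blind forecast that the transition state would be late does not hold: the transition state is central.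

What remains is the energy, and it too needs a convention: unless something else is named, an energy here is an electronic energy at M06-2X/def2-TZVP on geometries from B3LYP-D3(BJ)/def2-SVP in the gas phase, and a barrier is counted from the minimum at the reactant end of the path. The two ends of the path are separated by a reaction energy in electronic energy between the minima at the two ends of the path at M06-2X/def2-TZVP//B3LYP-D3(BJ)/def2-SVP in the gas phase that comes to 26.2 kcal/mol. For the climb to the saddle point the calculation gives a 74.3 kcal/mol barrier in electronic energy above the minimum at the reactant end of the path at M06-2X/def2-TZVP//B3LYP-D3(BJ)/def2-SVP in the gas phase. Set against this height, the blind forecast of 45.0 kcal/mol for the barrier in electronic energy above the minimum at the reactant end of the path at M06-2X/def2-TZVP//B3LYP-D3(BJ)/def2-SVP in the gas phase lies 29.3 kcal/mol under the calculated value.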